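State the path of the step `COC(=O)[C:6]1=[CH:3][CH:5]=[CH:1][CH2:10][S:8](=O)(=O)[CH2:9]1>>COC(=O)[C:6](/[CH:3]=[CH:5]\[CH:1]=[CH2:10])=[CH2:9].O=[S:8]=O`, the place of its transition state and the height of its barrier.

The answer starts at the sulfur. S8 carries two oxygens and is bonded to two methylene carbons, C10 and C9. C9 is bonded to C6, and C6 bears the ester group. C10 is bonded to C1. C6 and C3 share a double bond, C5 and C1 share another, and the single bond C5-C3 joins these two double bonds. C3, C5 and C1 each carry one hydrogen, and C6 carries none. The ring of the reactant holds seven atoms.

On the right of the arrow stand an open chain and sulfur dioxide. Two bonds break, C10-S8 and C9-S8, and S8 leaves with its two oxygens. The ester group stays on C6, which in the chain carries C3, C9 and the ester carbon. C10-C1, C5-C3 and C6-C9 each rises to a double bond. C1-C5 and C3-C6 each drops to a single bond.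

As drawn, from left to right, this step is a cheletropic loss of sulfur dioxide from a 2,7-dihydrothiepine 1,1-dioxide to a hexa-1,3,5-triene whose middle double bond is cis along the chain.

Here the level is B3LYP-D3(BJ)/def2-SVP in the gas phase and the energies are given in electronic energy, unless something else is named; a barrier is counted from the minimum at the reactant end of the path. Likewise, the charges are IAO charges and the bond orders are of Wiberg's kind, in the IAO basis. The path runs in one stage.

Where on the path does the transition state lie? The transition state comes at 44% of the stretch of the path in which the bonds change. The atoms to watch there are S8 and its two neighbours, C10 and C9: at 44% of the stretch of the path in which the bonds change the electronic energy at B3LYP-D3(BJ)/def2-SVP in the gas phase is 21.0 kcal/mol above the minimum at the reactant end of the path, with C10-S8 at 2.55 Å (bond order 0.18), C9-S8 at 2.22 Å (0.35).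

How far have C10-S8 and C9-S8 gone in bond order at the transition state? The two breaking bonds have made 64% of their change in bond order at the transition state, on average: by that measure (under 40% early, over 60% late) it is late; where it lies on the way, in per cent of the stretch, is another measure.

How high is the climb from the reactant end? It amounts to a 21.0 kcal/mol barrier in electronic energy above the minimum at the reactant end of the path at B3LYP-D3(BJ)/def2-SVP in the gas phase. Beside it stands a 37.7 kcal/mol barrier in electronic energy above the minimum at the reactant end of the path at ωB97M-V/def2-TZVP//B3LYP-D3(BJ)/def2-SVP in the gas phase.

Once more S8, C10 and C9 are the atoms to watch: at 99% of the stretch of the path in which the bonds change the electronic energy at B3LYP-D3(BJ)/def2-SVP in the gas phase is 15.2 kcal/mol above the minimum at the reactant end of the path, with C10-S8 at 3.08 Å (bond order 0.02), C9-S8 at 2.82 Å (0.06).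

The point at 99% of that stretch is not the path's end: its energy stands 3.8 kcal/mol above the minimum at the product end of the path. The step has a reaction energy of 11.4 kcal/mol in electronic energy between the minima at the two ends of the path at B3LYP-D3(BJ)/def2-SVP in the gas phase. The def2-SVP basis is too small for the bonds of oxidised sulfur. With the geometries unchanged, a better level, ωB97M-V/def2-TZVP, gives this step a reaction energy of +21.6 kcal/mol.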